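`C[Si](C)(C)[N:6]=[N+:3]=[N-:4].CC(=O)O[CH:5]=[CH2:9]>>CC(=O)O[C@@H:5]1[N:4]=[N:3][N:6]([Si](C)(C)C)[CH2:9]1`

`C[Si](C)(C)[N:6]=[N+:3]=[N-:4].COC[CH:5]=[CH2:9]>>COC[C@H:5]1[N:4]=[N:3][N:6]([Si](C)(C)C)[CH2:9]1`

The pair shown is made of two reactions of a single class: from left to right as drawn, a 1,3-dipolar cycloaddition of an azide to an alkene each time.

The single change between the two reactions is the group on C5: an acetoxy group in the acetoxy member, a methoxymethyl group in the methoxymethyl member. On the left-hand side of each reaction stand two separate molecules. One is the same azide in both members, an open chain of three nitrogens, N6, N3 and N4, with a trimethylsilyl group on N6 and formal charges on N3 and N4. The other is an alkene with a double bond between C5 and C9, where C9 is a terminal methylene and C5 bears the varied group. On the right-hand side stands one molecule, a five-membered ring of C5, N4, N3, N6 and C9. In both members the right-hand side has two bonds that the left-hand side lacks, N6-C9 and N4-C5. C9-C5 drops to a single bond, N6-N3 drops to a single bond, and the formal charges are gone. The varied group sits on C5, an atom whose bonds change, on both sides of each reaction. In the acetoxy member C5 carries the group through its oxygen; in the methoxymethyl member C5 carries a methylene carbon, and the ether oxygen stands one atom further off.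

Only the level changes; the reaction energies stay electronic and in the gas phase; right-hand side less left-hand side, taken between the separate, relaxed molecules of the two sides: that is either member's reaction energy; at neither level is a structure relaxed again: reactants and products stand as optimised at B3LYP-D3(BJ)/def2-SVP; reaction energies are ranked with their signs, the more negative being the lower, and not ranked at 1.0 kcal/mol or less apart.

At B3LYP-D3(BJ)/def2-SVP the reaction energy of the acetoxy member is -22.0 kcal/mol and that of the methoxymethyl member -23.6 kcal/mol; the methoxymethyl member's reaction energy is the lower of the two, by 1.6 kcal/mol.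

The acetoxy member has a reaction energy of -14.6 kcal/mol at B3LYP-D3(BJ)/def2-TZVP, the methoxymethyl member one of -16.2 kcal/mol: a difference of 1.6 kcal/mol, and the methoxymethyl member lies lower.

Subtracting the acetoxy member's reaction energy from the methoxymethyl member's gives the energy of a formal exchange: the methoxymethyl member's reaction forwards, the acetoxy member's backwards.

Between B3LYP-D3(BJ)/def2-SVP and B3LYP-D3(BJ)/def2-TZVP the shifts in reaction energy are +7.4 kcal/mol for the acetoxy member, +7.4 kcal/mol for the methoxymethyl member: the difference stays at -1.6 kcal/mol, the same to the tenth.

In this class, where 490 pairs of 505 reactions are counted, one reaction energy shifts by 6.8 kcal/mol and a pair's difference by 0.4 kcal/mol (median sizes); in eight pairs out of ten the difference changes by 0.9 kcal/mol at most; for the 350 pairs that can be ranked at B3LYP-D3(BJ)/def2-SVP, the ranking at B3LYP-D3(BJ)/def2-TZVP is the same in 299, reversed in 1 and too close to call in 50; that count includes this pair.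

Given a further pair from this class, take the difference as it stands at B3LYP-D3(BJ)/def2-SVP and use that value at B3LYP-D3(BJ)/def2-TZVP: eight pairs out of ten stay within 0.9 kcal/mol; in 299 of the 350 ranked pairs the lower member stays the same; one reaction energy alone shifts by 6.8 kcal/mol in the median, at least double the 0.4 kcal/mol of a difference; whether either level is right in itself, these counts do not say.

In this pair the difference is the same to the tenth at both settings, within the rule's 0.9 kcal/mol; and the methoxymethyl member keeps the lower reaction energy from B3LYP-D3(BJ)/def2-SVP to B3LYP-D3(BJ)/def2-TZVP.

How often such an estimate holds was counted on some computed cases of the class; for further cases it may hold less often.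

With the geometries unchanged, a better level, ωB97M-V/def2-TZVP, gives reaction energies of -24.5 kcal/mol for the acetoxy member and -25.3 kcal/mol for the methoxymethyl member.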